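Every bond and every ring stays as it is on both sides of this step, and you asked only what it costs the chlorophenyl ring on the pyrrole nitrogen to swing through. Start and end are drawn alike: `C[c:7]1c2[c:2]([n:1](-[c:10]3[cH:4]ccc[c:5]3[Cl:3])[c:12]1-[c:6]1ccc(Cl)c[cH:8]1)[CH2:11]CN(N1CCCCC1)C2=O`. Both geometries and energies stem from OrbMol v2, a neural network potential. Read the drawing before any figure. C7 of the pyrrole carries a methyl group, and a six-membered lactam is fused to the pyrrole at C2, with a piperidine ring hanging from the lactam nitrogen. The moving part is N1-C10, the bond joining the pyrrole to the benzene ring that holds H4 and Cl3. The step is the passage of two linked aromatic rings through a common plane. Next to the axis, C12 bears an aryl ring, C2 belongs to a fused ring, C4 bears a hydrogen and C5 bears a chlorine. The aryl ring on C12 is joined through C6 and has its own chlorine at the far end. The drawing leaves three questions open. Which atoms meet as the ring goes through? In the flat form C2 lines up with C4, and C12 with C5. The passage with C2 facing C5 was not computed. How far does the axis turn? The twist about N1-C10 reads 13° at the top of the barrier, against about 75° in the starting form and about 75° in the final form. The torsion C2-N1-C10-C5 is -170° at the top of the barrier. What happens to the atoms that meet? Where C2 passes C4, H11···H4 closes to 1.73 Å at the top of the barrier. At the top of the barrier, where C12 meets C5, C6···Cl3 is down to 2.85 Å. Does the frame around the axis take part? The angle C12-N1-C10 reads 128° at the top of the barrier, against 126° in the starting form and 126° in the final form. N1-C10 goes from 1.42 Å through 1.44 Å at the top of the barrier to 1.42 Å. C12-C6 turns as well on the way. Now for the energies you asked about. Barriers start from the starting form, in gas-phase electronic energy. The step demands a climb of 34.2 kcal/mol to the saddle point. The barrier belongs to a single starting conformer. End minus start is 0.2 kcal/mol, too little to call one the lower. The potential was trained to match ωB97M-V/def2-TZVPD.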